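`CO[C@@H:8]([O:9][CH:7]=[CH2:1])[CH:3]=[CH2:4]`

Question: what does it do to the barrier of this rearrangement when the group on C8 is changed from phenyl to methoxy, and what changes with it at the transition state?

Both reactants carry the same reacting chain. In `CO[C@@H:8]([O:9][CH:7]=[CH2:1])[CH:3]=[CH2:4]` and in `c1ccc([C@H:8]([O:9][CH:7]=[CH2:1])[CH:3]=[CH2:4])cc1` the atom C8 is bonded to O9, to the vinyl carbon C3 and to the varied group, while O9 bears the vinyl unit made of C7 and C1. C1-C4 forms and O9-C8 breaks, and the six reacting atoms make up a ring, a boat in both members. The changed group thus sits directly on an atom that gives up a bond. The products are `CO/C=C/CCC=O` and `O=CCC/C=C/c1ccccc1`.

The forecaster reasoned that C8 would take on positive character as the oxygen departs. It reasoned that a group able to feed electron density into C8 should ease the passage. The phenyl group was expected to do this by conjugation with the ring. The methoxy group was expected to do it through the lone pair of its oxygen, and the forecaster judged that to be the stronger help. The forecaster thought that the acetal reactant would be stabilised in its ground state and that this would take back part of the advantage. On balance it expected the methoxy member to pass the saddle point with the smaller climb.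

On the convention, energies are given in electronic energy at M06-2X/def2-TZVP//B3LYP-D3(BJ)/def2-SVP in the gas phase, unless something else is named, and a barrier is counted from the reactant at its lowest located minimum. At this level the barrier of the methoxy member lies 1.2 kcal/mol below that of the phenyl member. On the order of the two, the forecast that the methoxy member would have the lower barrier holds: the barrier for the methoxy member, 35.3 kcal/mol, is lower than that for the phenyl member, 36.5 kcal/mol. On its size, the forecast of 2.0 kcal/mol for the gap by which the methoxy member would lie below the other came out 0.8 kcal/mol too large, which counts as a hit.

Now the transition states, beginning with the bond at the substituted carbon. Here by bond order is meant the Wiberg bond order in the IAO basis, at B3LYP-D3(BJ)/def2-SVP. The calculation finds that O9-C8 at the transition state of the methoxy member, 2.08 Å, is longer than that bond at the transition state of the phenyl member, 2.02 Å. For the new bond at the other end of the ring, the same geometries show that C1-C4 at the transition state of the methoxy member, 2.56 Å, is shorter than that bond at the transition state of the phenyl member, 2.61 Å. Within each member, O9-C8 is further along than C1-C4 at the transition state of the methoxy member, and at the transition state of the phenyl member, O9-C8 is further along than C1-C4. According to the calculation the transition state is central in both members, and the two members are about the same in the mean share of their change in bond order that the two forming and breaking bonds have made and the synchronicity, all at the transition state. As for where the step ends, this level of theory gives that the reaction energy in electronic energy between the separate, relaxed molecules of the two sides at M06-2X/def2-TZVP//B3LYP-D3(BJ)/def2-SVP in the gas phase for the phenyl member, -18.1 kcal/mol, is lower than that for the methoxy member, -14.2 kcal/mol.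

What comes with the lower barrier in this pair?

In this pair the lower barrier at M06-2X/def2-TZVP goes with the longer O9-C8 distance at the transition state.

In this pair the lower barrier goes with the shorter C1-C4 distance at the transition state.

In this pair the lower barrier goes with the higher reaction energy between the separate, relaxed molecules of the two sides.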